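What happens in this step, and how far apart do the two kinds of calculation put its barrier?

Start with the groups that sit at the reacting atoms in `FC(F)(F)/[CH:7]=[CH:5]/COC/[CH:8]=[CH:1]/[CH:4]=[CH2:2]>>FC(F)(F)[C@@H:7]1[CH2:2][CH:4]=[CH:1][C@H:8]2COC[C@H:5]21`: a trifluoromethyl group on C7, and a chain of methylene, oxygen and methylene linking C5 to C8. The step drawn here, read from left to right, is an intramolecular Diels-Alder reaction.

The reactant `[CH2:2]=[CH:4]/[CH:1]=[CH:8]/COC/[CH:5]=[CH:7]/C(F)(F)F` is one open-chain molecule, an ether with a different unsaturated chain on each side of its oxygen. On one side, a methylene group joins the oxygen to C5, which is double-bonded to C7, and C7 carries the trifluoromethyl group and one hydrogen. On the other side, a methylene group joins the oxygen to C8. C8 is double-bonded to C1, C1 is singly bonded to C4, and C4 is double-bonded to C2, the methylene end of the chain. So C8, C1, C4 and C2 make up the diene, and C5 and C7 carry the other double bond. C1 and C4 each bear one hydrogen and no other group.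

Two bonds form in the same step: C2-C7 joins the methylene end of the diene to the carbon with the trifluoromethyl group, and C8-C5 joins the two carbons at the ends of the linking chain. C4-C1 rises to a double bond. C2-C4 drops to a single bond, C1-C8 drops to a single bond, and so does C7-C5.

The product `FC(F)(F)[C@@H:7]1[CH2:2][CH:4]=[CH:1][C@H:8]2COC[C@@H:5]12` is bicyclic: a new six-membered carbocycle with one double bond, fused to a new five-membered ring that contains the oxygen. C7 now bears the trifluoromethyl group beside its ring bonds, and C5 and C8 are the two fusion carbons.

The geometries come from B3LYP-D3(BJ)/def2-SVP; the barriers, electronic energies in the gas phase, count from the reactant at its lowest located minimum. From B3LYP-D3(BJ)/def2-SVP to B3LYP-D3(BJ)/def2-TZVP this step's barrier goes from 20.7 kcal/mol to 24.0 kcal/mol: by +3.3 kcal/mol. Eight of ten of the 329 steps of its class computed alike show a move between +1.6 kcal/mol and +4.2 kcal/mol, with a median of +2.9 kcal/mol: this step lies inside that span. The barrier at B3LYP-D3(BJ)/def2-SVP with the class's median added came within 1.3 kcal/mol of the barrier at B3LYP-D3(BJ)/def2-TZVP in eight of ten or more of these steps: allow for as much on a next step of the class. Tried on this step: 23.6 kcal/mol expected, 24.0 kcal/mol found at B3LYP-D3(BJ)/def2-TZVP: off by 0.4 kcal/mol, inside the allowance.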